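Which bonds have to be made and broken in `C/[N+:8]([O-:9])=[CH:3]/c1ccc(Cl)cc1.C/[CH:7]=[CH:2]/C=O>>C[N:8]1[O:9][C@@H:2](C=O)[C@H:7](C)[C@@H:3]1c1ccc(Cl)cc1`?

Two bonds have to be made, C3-C7 and O9-C2. Nothing has to be broken outright in the drawing: C3-N8 drops to a single bond, and C7-C2 drops to a single bond. As drawn, from left to right, this step is a 1,3-dipolar cycloaddition of a nitrone to an alkene.

Take the left side one molecule at a time. The nitrone has a central nitrogen, N8, with a formal positive charge and a methyl group. N8 carries O9, which has a formal negative charge, and it is double-bonded to C3. C3 bears one hydrogen and a para-chlorophenyl group. The alkene is an aldehyde with its double bond between C7 and C2. C7 bears a methyl group and one hydrogen; C2 bears a formyl group and one hydrogen.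

The right side is a single molecule, an isoxazolidine, with a ring of five atoms. The nitrone supplies C3, N8 and O9 to that ring, and the alkene supplies C7 and C2. The carbon with the formyl group, C2, is the one bonded to oxygen, and the carbon with the methyl group, C7, is the one bonded to the aryl-bearing C3. N8 and O9 carry no formal charge in the product. C3, C7 and C2 are each drawn as a stereocentre with a defined configuration, and each has four different neighbours.

All energies are electronic energies in the gas phase; a reaction energy is the difference between the separate, relaxed molecules of the two sides; the geometries come from B3LYP-D3(BJ)/def2-SVP and stay the same at both levels. This step's reaction energy is -22.5 kcal/mol at M06-2X/def2-TZVP and -25.3 kcal/mol at ωB97M-V/def2-TZVP, a shift of -2.8 kcal/mol. In this class, with 482 steps counted, the shift has a median of -1.6 kcal/mol, eight of ten from -2.5 kcal/mol to -0.8 kcal/mol; this step, one of those counted, lies under that span. With a further step of this class in hand, the class's rule gives its reaction energy at ωB97M-V/def2-TZVP as the one at M06-2X/def2-TZVP less 1.6 kcal/mol, with a margin of 0.9 kcal/mol, as far as that span reaches from the median; the margin is on the shift between the two levels alone, not on how accurate either level is. For this step the rule yields -22.5 kcal/mol less 1.6 kcal/mol, that is -24.1 kcal/mol; the calculation at ωB97M-V/def2-TZVP has -25.3 kcal/mol; the difference, 1.2 kcal/mol, is outside the margin.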